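Both molecules are cyclopentenones, `C[C:3]1=[C:2](c2ncco2)[CH2:4][C:9](=[O:8])[CH2:1]1` and `C[C:3]1=[C:2](F)[CH2:4][C:9](=[O:8])[CH2:1]1`, and they differ in one group. In each ring the carbonyl carbon C9 is flanked by the methylene carbons C1 and C4, and the alkene carbons C2 and C3 complete the five-membered ring. C3 carries a methyl group and is bonded to C1. C2 carries the group that varies, an oxazol-2-yl ring in one member and a fluorine atom in the other, and is bonded to C4. The step removes C9 with its oxygen as carbon monoxide: C4-C9 and C1-C9 break, and the ring opens to a diene. In the drawn diene C4-C2 and C3-C1 are double bonds and C2-C3 is a single bond, and in the carbon monoxide C9-O8 is a triple bond. The varied group therefore stands on an atom whose own bonds change, next to C4, which loses its bond to C9.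

The forecaster pictured C4 acquiring radical-like character during the loss of its bond to C9. It reasoned that a group on C2 able to spread this character over a larger pi system should lower the barrier, but the premise is mistaken: C2 is the middle carbon of the allyl unit, so radical character at C4 spreads to C3 and not into a group on C2. On that premise, the flat oxazol-2-yl ring was expected to extend conjugation across C2 in the transition state. The forecaster thought that fluorine could not spread electron density over further atoms and would give little such stabilisation. The forecaster concluded that the oxazol-2-yl member would have the lower barrier and expected a definite gap below the fluoro member.

Energies are given in electronic energy at ωB97M-V/def2-TZVP//B3LYP-D3(BJ)/def2-SVP in the gas phase, unless something else is named, and a barrier is counted from the reactant at its lowest located minimum. The blind forecast that the oxazol-2-yl member would have the lower barrier does not hold: the barrier in electronic energy above the reactant at its lowest located minimum at ωB97M-V/def2-TZVP//B3LYP-D3(BJ)/def2-SVP in the gas phase for the fluoro member, 56.9 kcal/mol, is lower than that for the oxazol-2-yl member, 58.6 kcal/mol. Now the gap. The blind forecast of 2.0 kcal/mol for the gap by which the oxazol-2-yl member would lie below the other, both barriers taken in electronic energy above the reactant at its lowest located minimum at ωB97M-V/def2-TZVP//B3LYP-D3(BJ)/def2-SVP in the gas phase, came out 3.7 kcal/mol too large. In the calculation, the barrier in electronic energy above the reactant at its lowest located minimum at ωB97M-V/def2-TZVP//B3LYP-D3(BJ)/def2-SVP in the gas phase of the fluoro member lies 1.7 kcal/mol below that of the oxazol-2-yl member.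

The transition states come next, bond by bond. The group on C2 stands one bond from C4, and C4-C9 is the bond to ask about here. C4-C9 at the transition state of the oxazol-2-yl member, 2.04 Å, is shorter than that bond at the transition state of the fluoro member, 2.14 Å. The other breaking bond is C1-C9, at the methylene carbon bonded to C3. C1-C9 at the transition state of the oxazol-2-yl member, 2.24 Å, is longer than that bond at the transition state of the fluoro member, 2.07 Å. Read within one member, C1-C9 at the transition state of the oxazol-2-yl member, 2.24 Å, is longer than C4-C9, 2.04 Å. For the other member, C1-C9 at the transition state of the fluoro member, 2.07 Å, is shorter than C4-C9, 2.14 Å.

Distances leave open how far the bonding itself has changed, and for that bond orders are Wiberg bond orders in the IAO basis, at B3LYP-D3(BJ)/def2-SVP. On the extent of change, the mean share of their change in bond order that the two breaking bonds have made at the transition state of the oxazol-2-yl member, 60%, and that at the transition state of the fluoro member, 56%, are about the same. Bond by bond, at the transition state of the fluoro member, C4-C9 and C1-C9 are about equally far along. How evenly the two bonds change is the next question. The synchronicity at the transition state of the oxazol-2-yl member, 0.89, is smaller than that at the transition state of the fluoro member, 0.97. As for the place of the saddle point on the path, the transition state is central in both members.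

The step ends in the separate diene and carbon monoxide, and the reaction energy in electronic energy between the separate, relaxed molecules of the two sides at ωB97M-V/def2-TZVP//B3LYP-D3(BJ)/def2-SVP in the gas phase for the fluoro member, 23.1 kcal/mol, is lower than that for the oxazol-2-yl member, 29.1 kcal/mol.

Does the C1-C9 distance at the transition state go along with the barrier in this pair?

In this pair the lower barrier in electronic energy above the reactant at its lowest located minimum at ωB97M-V/def2-TZVP//B3LYP-D3(BJ)/def2-SVP in the gas phase goes with the shorter C1-C9 distance at the transition state.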